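Look at the two molecules before anything moves. The first is `[H]/[N:6]=[CH:2]\N`: C2 is double-bonded to N6, and C2 also carries an amino group. The second is `C[CH2:7][CH:1](C)N`: C1 bears a methyl group, an amino group and the hydrogen H1, while its neighbour C7 bears a methyl group and the hydrogen H7. The products are `C/[CH:7]=[C:1](/C)N` and `N[CH2:2][NH2:6]`.

What has to happen? Read it off the drawings. H1-C1 breaks and H7-C7 breaks. C2-H1 forms and N6-H7 forms. C1-C7 rises to a double bond, and C2-N6 drops to a single bond. The reacting atoms close a ring of six atoms at the transition state.

What would you expect with only these drawings in hand? A forecaster who saw no number tried it. The forecaster reasoned that the lone pair of the amino group on C1 should make H1 hydride-like and suited to move to C2. It thought that H7 is a plain alkyl hydrogen, which would go over to N6 once that nitrogen had turned basic. It therefore expected H1-C1 to change before N6-H7, and it expected the path to run in two stages through one transition state. The forecaster judged that the transition state should lie midway. On the energy, the forecaster argued that both breaking bonds are strong ones of a saturated alkyl skeleton, and that the amino group on C2 should blunt the appetite of the double bond for a hydride. It thought that the new double bond of the enamine would give small compensation, and from this it guessed its barrier.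

Now walk along the path. Two conventions come before the numbers. On the energies, what follows is electronic energy at B3LYP-D3(BJ)/def2-SVP in the gas phase wherever nothing else is named, with each barrier counted from the complex of the two partners. On the bonding, the charges are IAO charges and the bond orders are of Wiberg's kind, in the IAO basis.

Where do the two hydrogens stand at a point near the reactant end? Look at the four bonds to H1 and H7: 26% into the stretch of the path in which the bonds change, the electronic energy at B3LYP-D3(BJ)/def2-SVP in the gas phase stands at 33.6 kcal/mol above the complex of the two partners; C2-H1 is 1.68 Å long (bond order 0.11), N6-H7 is 1.77 Å long (0.08), H1-C1 is 1.11 Å long (0.82), H7-C7 is 1.08 Å long (0.87).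

How high is the top? The calculation gives a barrier in electronic energy above the complex of the two partners at B3LYP-D3(BJ)/def2-SVP in the gas phase that comes to 53.2 kcal/mol. A second level, on the same geometry, yields a barrier in electronic energy above the complex of the two partners at ωB97M-V/def2-TZVP//B3LYP-D3(BJ)/def2-SVP in the gas phase that comes to 61.0 kcal/mol. Set against the height of the path's own level, the blind forecast of 38.0 kcal/mol for the barrier in electronic energy above the complex of the two partners at B3LYP-D3(BJ)/def2-SVP in the gas phase was 15.2 kcal/mol too low.

Where on the path does that top sit? In the computed path the transition state lies at 56% of the stretch of the path in which the bonds change. The blind forecast that the transition state would be central holds: judged by how far the bond changes have come, the transition state is central.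

Next, look at the same four bonds on the product side of the top, and ask which partner each hydrogen now belongs to: 75% into the stretch of the path in which the bonds change, the electronic energy at B3LYP-D3(BJ)/def2-SVP in the gas phase stands at 36.6 kcal/mol above the complex of the two partners; C2-H1 is 1.11 Å long (bond order 0.84), N6-H7 is 1.06 Å long (0.78), H1-C1 is 1.69 Å long (0.11), H7-C7 is 1.67 Å long (0.14).

Do the two hydrogens go one after the other? As for the sequence, the blind forecast that H1-C1 would change before N6-H7 along the path stays open: the calculation does not settle it. And on the number of stages, the forecast that the path would run in two stages does not hold: the path has a single stage.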